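`COC(=O)[C:6]1=[C:4](F)[C@@H:2]2CC[C@H:5]1[C:8]2=[O:7]`

Which bonds have to be made and broken among C2, C4, C5, C6, C8 and O7 in `COC(=O)[C:6]1=[C:4](F)[C@@H:2]2CC[C@H:5]1[C:8]2=[O:7]>>COC(=O)[C:6]1=[CH:5]CC[CH:2]=[C:4]1F.[C-:8]#[O+:7]`, and what does the barrier of this step tell about a next step of its class?

The step drawn here, read from left to right, is a cheletropic loss of carbon monoxide from a cyclic ketone to a diene.

Two bonds have to break, C2-C8 and C5-C8, and both belong to the carbonyl carbon C8. No bond forms between atoms that are unbonded in the reactant; the four remaining changes concern bonds already present. The reactant is a bridged bicyclic ketone with seven carbons in its skeleton. C2 and C5 are its two bridgehead carbons, each with one hydrogen, and three bridges join them: C8 alone, carrying O7 as a ketone; two methylene groups; and the pair C4 and C6, linked by a double bond. C4 is bonded to C2 and bears a fluorine atom. C6 is bonded to C5 and bears the methyl ester group. With C2-C8 and C5-C8 broken, C2-C4 rises to a double bond, C6-C5 rises to a double bond, and C4-C6 drops to a single bond. C8-O7, a double bond in the reactant, is drawn as a triple bond in the second product, where C8 carries a formal negative charge and O7 a formal positive one. What is new in the first product is a ring of six carbons with two double bonds, joined to each other by C4-C6, in place of the bridged skeleton.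

Both barriers are electronic energies in the gas phase, counted from the reactant at its lowest located minimum, on geometries from B3LYP-D3(BJ)/def2-SVP. This step's barrier reads 34.0 kcal/mol at M06-2X/def2-TZVP and 36.7 kcal/mol at ωB97M-V/def2-TZVP, a move by +2.7 kcal/mol. Its class, 378 steps computed alike, has a median of +2.4 kcal/mol for that change, with eight of ten from +2.0 kcal/mol to +2.7 kcal/mol: this step lies at the upper edge of that span. In eight of ten or more of these steps the class's median, added to the barrier at M06-2X/def2-TZVP, gave the barrier at ωB97M-V/def2-TZVP to within 0.4 kcal/mol: on a next step of the class computed alike allow for that much. On this step itself 34.0 kcal/mol with the median added gives 36.4 kcal/mol, 0.3 kcal/mol from the 36.7 kcal/mol at ωB97M-V/def2-TZVP: within that allowance.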